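Student: How do I read this reaction, from the two structures through to the new ring?

Tutor: Begin with the drawing and go slowly, atom by atom. Here is the whole step: `C/[N+:9]([O-:8])=[CH:5]/c1cccc(Cl)c1.c1coc([C:3]#[CH:4])n1>>C[N:9]1[O:8][C:3](c2ncco2)=[CH:4][C@@H:5]1c1cccc(Cl)c1`. On the left, C5 bears one hydrogen and a chlorophenyl ring, and a double bond joins it to N9. N9 carries a methyl group and the formal positive charge, and O8, bonded to N9, carries the formal negative charge. In the other partner, C4 is the end of the triple bond and bears one hydrogen, while C3 bears an oxazole ring, attached through the ring carbon that lies between its oxygen and its nitrogen.

The step drawn here, read from left to right, is a 1,3-dipolar cycloaddition of a nitrone to an alkyne.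

Now compare the two sides of the arrow. Two new bonds form: C5-C4 and O8-C3. That closes a ring made of C3, C4, C5, N9 and O8. C5-N9 drops to a single bond. C4-C3, a triple bond on the left, stands as a double bond on the right, with the oxazole ring on C3 and one hydrogen on C4. The methyl group stays on N9 and the chlorophenyl ring stays on C5.

All of that can be read from the drawing. What remains open is how the energy and these bonds run along the path. Two conventions come in here: unless something else is named, an energy here is an electronic energy at B3LYP-D3(BJ)/def2-SVP in the gas phase and a barrier is counted from the complex of the two partners, and bond orders are Wiberg bond orders in the IAO basis and charges are IAO charges.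

Let us walk the path from the reactant end, with an eye on the pair C5 and C4 and the pair O8 and C3. At 1% of the stretch of the path in which the bonds change, the electronic energy at B3LYP-D3(BJ)/def2-SVP in the gas phase is 9.9 kcal/mol above the complex of the two partners, with C5-C4 at 2.62 Å (bond order 0.06), O8-C3 at 2.55 Å (0.05).

Where does the transition state lie on that stretch? The transition state comes at 40% of the stretch of the path in which the bonds change. How high does it stand? The calculation finds a 19.6 kcal/mol barrier above the complex of the two partners, in electronic energy at B3LYP-D3(BJ)/def2-SVP in the gas phase. Beside it stands a 21.1 kcal/mol barrier above the complex of the two partners, in electronic energy at ωB97M-V/def2-TZVP//B3LYP-D3(BJ)/def2-SVP in the gas phase.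

How far have the forming bonds come at that saddle point? Early or late is judged here by the bond orders: on average the two forming bonds have come 33% of their way at the transition state (early under 40%, late over 60%), which makes it early; the place on the way, in per cent of the stretch, is a second measure.

Do C5-C4 and O8-C3 change together or one after the other? Along the path C5-C4 changes before O8-C3. And where on the stretch does each reach the middle of its change? C5-C4 has made half of its change by 46% of the stretch of the path in which the bonds change, and O8-C3 has made half of its change by 62% of that stretch. The path has a single stage.

Now look again at C5-C4 and O8-C3. At 76% of the stretch of the path in which the bonds change, the electronic energy at B3LYP-D3(BJ)/def2-SVP in the gas phase is 0.9 kcal/mol below the complex of the two partners, with C5-C4 at 1.63 Å (bond order 0.88), O8-C3 at 1.79 Å (0.69). At 76% of that stretch the path is not yet at its end: the energy there lies 34.3 kcal/mol above the minimum at the product end of the path. The step carries a reaction energy that comes to -35.2 kcal/mol between the minima at the two ends of the path, in electronic energy at B3LYP-D3(BJ)/def2-SVP in the gas phase.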